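I read the groups off `C[C@:7]1(C2CCC2)[CH:2]=[CH:8][CH2:4][S:1]1(=O)=O>>C/[C:7](C1CCC1)=[CH:2]/[CH:8]=[CH2:4].O=[S:1]=O`. C7 carries a methyl group and a cyclobutyl group. C7 is also bonded to S1 and C2. C4 is a plain methylene end, bonded to S1 and C8. S1 bears two oxygens. C7, C2, C8, C4 and S1 make up a five-membered ring. C2 and C8 share the ring double bond.

As drawn, from left to right, this step is a cheletropic loss of sulfur dioxide from a 3-sulfolene to a diene.

Two bonds to S1 break, C7-S1 and C4-S1. C7-C2 rises to a double bond. C8-C4 rises to a double bond. C2-C8 drops to a single bond. I commit to that list of changes.

What should the climb cost? The forecaster reasoned that the two substituents on C7 would weaken the C7-S1 bond. The forecaster thought that the cyclobutyl group would also help C7 as that bond stretches. The forecaster expected a barrier eased by both effects. What about the far side? The forecaster reasoned that strong carbon-sulfur bonds would be traded for pi bonding in the diene and sulfur dioxide. The forecaster expected a reaction energy slightly on the downhill side.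

Now I need a number for the climb. Energies are given in electronic energy at ωB97M-V/def2-TZVP//B3LYP-D3(BJ)/def2-SVP in the gas phase, unless something else is named, and a barrier is counted from the reactant at its lowest located minimum.

I start from the bare electronic energy. The calculation finds a barrier in electronic energy above the reactant at its lowest located minimum at ωB97M-V/def2-TZVP//B3LYP-D3(BJ)/def2-SVP in the gas phase that comes to 37.3 kcal/mol. As to the climb, the blind forecast of 31.0 kcal/mol for the barrier in electronic energy above the reactant at its lowest located minimum at ωB97M-V/def2-TZVP//B3LYP-D3(BJ)/def2-SVP in the gas phase lies 6.3 kcal/mol under the calculated value.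

That is one number for this saddle point, and I go on to the next kind of energy. Zero-point energy comes first, with a barrier in electronic energy with zero-point energy above the reactant at its lowest located minimum at ωB97M-V/def2-TZVP//B3LYP-D3(BJ)/def2-SVP in the gas phase that comes to 35.2 kcal/mol. Enthalpy is next, with a barrier in enthalpy above the reactant at its lowest located minimum at ωB97M-V/def2-TZVP//B3LYP-D3(BJ)/def2-SVP in the gas phase that comes to 35.7 kcal/mol. Then I take free energy with harmonic modes, which gives a barrier in free energy (harmonic, 1 atm) above the reactant at its lowest located minimum at ωB97M-V/def2-TZVP//B3LYP-D3(BJ)/def2-SVP in the gas phase that comes to 34.1 kcal/mol. Changing the standard state brings a barrier in free energy (harmonic, 1 M) above the reactant at its lowest located minimum at ωB97M-V/def2-TZVP//B3LYP-D3(BJ)/def2-SVP in the gas phase that comes to 34.1 kcal/mol.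

The harmonic treatment is not the last option. The treatment of low modes after Grimme places each vibration's entropy between that of a harmonic oscillator and that of a free rotor, closer to the rotor the softer the vibration, while zero-point energy and enthalpy stay harmonic. With that treatment I get a barrier in free energy (low modes after Grimme, 1 atm) above the reactant at its lowest located minimum at ωB97M-V/def2-TZVP//B3LYP-D3(BJ)/def2-SVP in the gas phase that comes to 34.3 kcal/mol. The other standard state leaves me with a barrier in free energy (low modes after Grimme, 1 M) above the reactant at its lowest located minimum at ωB97M-V/def2-TZVP//B3LYP-D3(BJ)/def2-SVP in the gas phase that comes to 34.3 kcal/mol.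

Now I turn to where the step leads. I note a 1.2 kcal/mol reaction energy in electronic energy between the minima at the two ends of the path at B3LYP-D3(BJ)/def2-SVP in the gas phase. I also write down a 13.1 kcal/mol reaction energy in electronic energy between the minima at the two ends of the path at ωB97M-V/def2-TZVP//B3LYP-D3(BJ)/def2-SVP in the gas phase. I finish with a 19.1 kcal/mol reaction energy in electronic energy between the separate, relaxed molecules of the two sides at ωB97M-V/def2-TZVP//B3LYP-D3(BJ)/def2-SVP in the gas phase. The blind forecast of -4.0 kcal/mol for the reaction energy in electronic energy between the separate, relaxed molecules of the two sides at ωB97M-V/def2-TZVP//B3LYP-D3(BJ)/def2-SVP in the gas phase lies 23.1 kcal/mol under the calculated value.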